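The forecaster sees the structures, the bonds that change, the level and the medium, and it sees no number of the calculation. Here is what we put on the board: `C(=S)(N(c1n(-c2ccc(Cl)cc2)c(=S)sc1C(=O)Nc1c(n(n(c1C)C)-c1ccccc1)=O)[C:2](=[O:9])[O:5][C:1]([CH3:6])(C)C)Nc1ccccc1>>c1(-n2c(=S)sc(c2N([C:2]([OH:9])=[O:5])C(Nc2ccccc2)=S)C(Nc2c(n(n(c2=O)-c2ccccc2)C)C)=O)ccc(cc1)Cl.C[C:1](=[CH2:6])C`

The reaction is a loss of isobutene from a tert-butyl carbamate.

Let us read the labels together. C2 carries O9 as its carbonyl oxygen and O5 as the link to C1. C1 is a tertiary carbon with three methyl carbons, and C6 is one of them. Three bonds are marked: O9-H6 forms, while O5-C1 and C6-H6 break. In the drawn product, C2-O9 becomes single, C2-O5 becomes double and C1-C6 becomes double.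

Now we follow the forecaster's reasoning. It judged that a carbamate should need somewhat less than a simple tert-butyl ester in the gas phase. The forecaster reasoned that the nitrogen on C2 would share its lone pair with the electron-poor thiazole-thione ring and the thiocarbamoyl group. That should make the departing carbamate a better leaving group, and it should lower the barrier. The forecaster also thought that O9 would become somewhat less basic, and it expected this to offset the gain in part. A loosening transition state should add a small entropic benefit.

For the geometry, the forecaster expected O5-C1 to stretch well ahead of the hydrogen transfer. The forecaster pictured a tight ion pair at the saddle point, with a tert-butyl cation-like fragment on a carboxylate-like unit. The three alkyl groups on C1 should stabilise that positive charge. The forecaster argued that the carboxylate-like oxygen would pull strongly on an acidified methyl hydrogen. It expected the hydrogen in mid-flight, with C6-H6 clearly stretched and O9-H6 at a similar distance.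

We turn now to the calculation.

Both geometries and energies are those of OrbMol v2, which is a neural network potential. The potential was fitted to ωB97M-V/def2-TZVPD. A small network trained on related steps at the potential's target DFT level corrected each electronic energy.

Gas-phase free energy (1 atm, 298 K, low modes treated after Grimme) is meant, counted from the minimum on the reactant side.

How high is the step? The step carries a barrier of 33.5 kcal/mol, and the blind forecast of 33.0 kcal/mol for the barrier came out 0.5 kcal/mol too low. For the step as a whole we have a 10.6 kcal/mol reaction energy, from start to end of the path, where the products stay together as one complex. The barrier rests on one starting conformer.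

Let us take the bond between O5 and C1. We write down O5-C1 measuring 1.48 Å in the path's first minimum beside O5-C1 measuring 2.28 Å at the transition state.

Now the bond orders, where Wiberg bond orders come from GFN2-xTB. Among the heavy atoms we find O5-C1 with a bond order of 0.13 at the saddle point and C2-O9 with a bond order of 1.38. Then come C2-O5 with a bond order of 1.55 and C1-C6 with a bond order of 1.39. For H6 we have O9-H6 with a bond order of 0.26 and C6-H6 with a bond order of 0.54.

Next, the hydrogen on C6. The board carries C6-H6 of length 1.09 Å at the path's start. Beside it goes C6-H6 measuring 1.25 Å in the transition state, and the guess of 1.32 Å for C6-H6 proved 0.07 Å too long.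

On the oxygen side of H6 we note O9-H6 of length 0.98 Å in the path's last minimum. O9-H6 measuring 1.42 Å at the saddle point stands next to it, and the forecast of 1.32 Å for O9-H6 was 0.10 Å too short. The thermal terms come from the uncorrected potential.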